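To the forecaster, the first question would be how the oxygen anion of the substrate meets the carbon that bears bromine. The reaction as drawn is `O=C(c1[c:3](c(ccc1)C(C)=O)[O-:9])Nc1nn[nH]n1.C[CH2:8][Br:2]>>c1c(C(Nc2nn[nH]n2)=O)[c:3](c(cc1)C(=O)C)[O:9][CH2:8]C.[Br-:2]`. The drawing shows a substitution of halide by an aryloxide. The substrate carries its negative charge on O9, which is bonded to C3 of the ring, and the bromoethane carries Br2 on its methylene carbon C8. O9-C8 forms and C8-Br2 breaks. In the product O9 is bonded to both C3 and C8, and bromide stands apart as an anion.

The forecaster pictured O9 attacking C8 opposite Br2. It reasoned that this oxygen would be an unusually poor nucleophile for an anion. The forecaster argued that its charge would be spread into the ring and the neighbouring acetyl group. It also expected the amide nitrogen-hydrogen group to bind O9 internally. The electron-poor tetrazole on that amide should strengthen this contact. The forecaster judged that much of this stabilisation would be given up at the saddle point. That should put the electronic barrier above the separated reactants, and joining two molecules into one should add a further cost in free energy. The forecaster reasoned that a stabilised nucleophile would make the step less exothermic than usual, so that the transition state should be somewhat late. Bromide was thought to be a good leaving group that would carry charge well in a stretched structure. The forecaster expected the carbon-bromine bond to be clearly stretched at the saddle point, and it expected the forming carbon-oxygen bond to stand well above its final length.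

Energies and structures were taken from OrbMol v2 (a neural network potential). Gas-phase free energy (Grimme's treatment of low modes, at 298 K and 1 atm) is meant, measured from the separated molecules, if nothing else is said. The reactants face a barrier that comes to 27.5 kcal/mol. The blind forecast of 21.0 kcal/mol for the barrier was 6.5 kcal/mol too low. Between the two sides of the equation stands a reaction energy of 17.0 kcal/mol between the separated, relaxed molecules of the two sides. The path was followed from one starting conformer.

Next comes the saddle point itself. Charges and Wiberg bond orders are from GFN2-xTB. The structure there has O9-C8 with a bond order of 0.40 at the saddle and C8-Br2 with a bond order of 0.43, beside C3-O9 with a bond order of 1.24. The three atoms at the reacting carbon stand with O9-C8-Br2 at 168° at the transition state. The substrate has given up charge at the saddle point, and the bromoethane has taken up charge at the saddle point.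

For the bond that breaks, the reactant side has C8-Br2 of length 1.97 Å at the reactant end. The saddle point has C8-Br2 measuring 2.58 Å at the transition state. The guess of 2.38 Å for C8-Br2 lay 0.20 Å too short. For the bond that forms, the product has O9-C8 measuring 1.46 Å at the path's product end. The saddle point shows O9-C8 measuring 1.92 Å in the transition structure. The guess of 1.98 Å for O9-C8 turned out 0.06 Å too long. The potential mimics ωB97M-V in def2-TZVPD. In a polar solvent, which stabilises the halide ion, such an alkylation as a rule runs downhill; the uphill reaction energy holds for the gas phase.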